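`O=C[C:4]([CH:9]=[CH2:3])=[CH2:1].C[C:2](c1ccccc1)=[S:8]>>C[C@:2]1(c2ccccc2)[CH2:1][C:4](C=O)=[CH:9][CH2:3][S:8]1`

`O=C[C:4]([CH:9]=[CH2:3])=[CH2:1].C[C:2](c1ccco1)=[S:8]>>C[C@:2]1(c2ccco2)[CH2:1][C:4](C=O)=[CH:9][CH2:3][S:8]1`

The two reactions drawn here belong to one class: read from left to right, each is a hetero-Diels-Alder reaction of a diene with a thiocarbonyl compound.

Same in the phenyl member and the 2-furyl member: the diene is the four-carbon chain C1, C4, C9, C3, with double bonds at C1-C4 and C9-C3 and a formyl group on C4. The other molecule has a carbon-sulfur double bond, C2-S8, and C2 also carries a methyl group. Two bonds form, the same two in both members: C1-C2 and C3-S8. So the sulfur ends up on the C3 end of the diene, and C2 on the C1 end, the end attached to the formyl-bearing C4. No bond is drawn as breaking outright. C1-C4 drops to a single bond, C9-C3 drops to a single bond, C2-S8 drops to a single bond, and C4-C9 rises to a double bond.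

The one change is the group on C2: a phenyl group in the phenyl member, a 2-furyl group in the 2-furyl member. The phenyl group is a six-membered carbon ring. The 2-furyl group is a five-membered ring holding one oxygen, joined to C2 through the ring carbon beside that oxygen. In both members this group sits directly on an atom that gains a bond, C2 being one end of C1-C2.

Each product is a six-membered ring of C2, C1, C4, C9, C3 and S8, with the formyl group on C4. In it, C2 is a stereocentre, carrying the methyl group, the changed group, C1 and S8.

Two barriers that lie 1.0 kcal/mol or less apart count as too close to call; each structure is optimised at B3LYP-D3(BJ)/def2-SVP, and the harmonic frequencies are computed on it at the same level; for either member a barrier is the height above the separated molecules; all barriers here come from one level, B3LYP-D3(BJ)/def2-SVP, in the gas phase; to get the zero-point-corrected energy, the harmonic vibrations' zero-point energy is added to the electronic energy. Each member's transition state is the exo one; the endo paths are not compared here. The phenyl member comes to a barrier of 5.1 kcal/mol in electronic energy, the 2-furyl member to one of 6.7 kcal/mol; between the two lies a gap of 1.6 kcal/mol, the phenyl member being the lower. The barriers in the zero-point-corrected energy are 6.2 kcal/mol for the phenyl member and 7.8 kcal/mol for the 2-furyl member, a gap of 1.6 kcal/mol with the phenyl member as the lower. From electronic energy to the zero-point-corrected energy the phenyl member's barrier moves by +1.1 kcal/mol and the 2-furyl member's by +1.1 kcal/mol: taken as the 2-furyl member's barrier less the phenyl member's, the gap is +1.6 kcal/mol before the change and after, the same to the tenth. For the 80 pairs counted in this class, which 107 reactions make up, a barrier's move has a median size of 1.3 kcal/mol, a gap's move one of 0.1 kcal/mol, and eight of ten gaps move by no more than 0.3 kcal/mol; the order that is called in electronic energy, in 57 pairs, stands in the zero-point-corrected energy in 57, is turned round in none and is too close to call in none; the class's count takes in this pair too. Should a further pair of this class come up, take the gap in electronic energy as the estimate of the gap in the zero-point-corrected energy, usually to within 0.3 kcal/mol; a barrier by itself moves by 1.3 kcal/mol in the median, at least twice as far as a gap (0.1 kcal/mol); these numbers leave aside how near the harmonic treatment comes to the truth. For this pair the gap's move is 0.0 kcal/mol: within the 0.3 kcal/mol that covers eight cases of ten; the pair's order holds: the phenyl member has the lower barrier in electronic energy and in the zero-point-corrected energy.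

How often such an estimate holds was counted on some computed cases of the class; for further cases it may hold less often.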